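As drawn in `[CH2:6]=[CH:5]CN(c1c(OCC)cc(NC(CC)=O)c([c:2]1)OCC)C(c1ccco1)=O>>c1ccoc1C(N1c2c(OCC)cc(c(OCC)[c:2]2[CH2:6][CH:5]C1)NC(CC)=O)=O`, C2 is a ring carbon with an open valence, flanked by a carbon bearing an ethoxy group and a carbon bearing the amide nitrogen. That nitrogen also carries a furoyl group and an allyl group, whose double bond joins C5 to the terminal carbon C6.

Which bonds have to change? C6-C2 forms, and C6-C5 turns into a single bond. The product has its open valence on C5. The change drawn is a closure of a six-membered ring by an aryl radical onto an allyl group.

How hard should this closure be? The forecaster reasoned that an aryl radical would be very reactive because its unpaired electron sits in an in-plane orbital with much s character. It reasoned that trading a weak pi bond for a strong sigma bond should give an early transition state with a long forming bond. The forecaster argued that the short tether must bring the alkene terminus to the in-plane orbital and that this angular demand should raise the barrier. The forecaster assumed that freezing the allyl rotors would add to the free energy barrier. It concluded that the barrier should exceed that of an unconstrained addition, and that the tether should pull the forming bond slightly tighter than in such an addition.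

How far apart are the two reacting carbons at the transition state? The computed structure has C6-C2 measuring 2.30 Å in the transition structure, beside C6-C5 of length 1.35 Å at the saddle. For the alkene, the calculation shows C6-C5 at 1.32 Å in the path's first minimum. The blind forecast of 2.32 Å for C6-C2 at the transition state ended up 0.02 Å too long. The new ring carries a C6-C2 distance of 1.51 Å at the path's product end and C6-C5 at 1.49 Å in the path's last minimum.

How large is the barrier, and where does the step end? Structures and energies are those of a neural network potential, OrbMol v2. The zero is the minimum on the reactant side, with gas-phase free energy (298 K and 1 atm, Grimme's treatment of low modes). The climb comes out as a barrier of 5.5 kcal/mol. The blind guess of 9.0 kcal/mol for the barrier was 3.5 kcal/mol too high. The step as a whole has a reaction energy of -36.1 kcal/mol from start to end of the path. The path was traced from one starting conformer. The potential was fitted to ωB97M-V in def2-TZVPD.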